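`C=CC[N:1]=[N+:6]=[N-:8].C[C:2](C)=[CH:9]CC#N`

The bonds to make are N1-C9 and N8-C2, in `C=CC[N:1]=[N+:6]=[N-:8].C[C:2](C)=[CH:9]CC#N>>C=CC[N:1]1[N:6]=[N:8][C:2](C)(C)[C@H:9]1CC#N`. Nothing is drawn as cut outright, but N1-N6 drops to a single bond and C9-C2 drops to a single bond as the two molecules become one. The step drawn here, read from left to right, is a 1,3-dipolar cycloaddition of an azide to an alkene. Partner A is `C=CC[N:1]=[N+:6]=[N-:8]`, which bears N1, N6 and N8, and partner B is `C[C:2](C)=[CH:9]CC#N`, which bears C2 and C9.

Before any calculation, look at what stands on each reacting atom. N1 carries the allyl group, whose own carbon-carbon double bond is drawn unchanged in the product. N8 is the bare end of the azide, with no group on it. C2 carries two methyl groups. C9 carries one hydrogen and a methylene that leads to the cyano group. The product has a five-membered ring of three nitrogens and two carbons. Walking round it from N1, the atoms run N6, N8, C2, C9 and back to N1.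

The two alkene carbons carry different groups, and that opens the questions a bench chemist asks. How long are the new bonds at the transition state? How far has each one come, and how much of the old bonding is left? What does it cost to bend each partner into shape, and how high is the barrier?

Start with the distances. The optimised structure has 2.15 Å for N1-C9 and 2.10 Å for N8-C2 at the transition state. The finished ring has N1-C9 measuring 1.46 Å at the product end of the path and N8-C2 measuring 1.50 Å.

Distances alone give only part of the story, and bond orders fill in the rest. The charges are IAO charges and the bond orders are of Wiberg's kind, in the IAO basis. The new bonds show up with N1-C9 with a bond order of 0.33 at the transition state and N8-C2 with a bond order of 0.37. On average the two forming bonds stand at 36% of their change in bond order. On the old framework, the calculation has C9-C2 with a bond order of 1.47 and N1-N6 with a bond order of 1.42. The remaining azide link stands with N6-N8 with a bond order of 2.07.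

Where between reactant and product does this structure lie? This is an early transition state, and the path has a single stage.

Now the cost. What follows is electronic energy at B3LYP-D3(BJ)/def2-SVP in the gas phase, with each barrier counted from the separated molecules, wherever nothing else is named. What goes into bending each partner, what comes back from their contact, and what is left as the barrier? The 23.2 kcal/mol of electronic energy to distort partner A, the 10.7 kcal/mol of electronic energy to distort partner B and the electronic interaction energy of -19.4 kcal/mol between them add up to the barrier of 14.5 kcal/mol in electronic energy above the separated molecules at B3LYP-D3(BJ)/def2-SVP in the gas phase.

Where does the step end? Once the ring stands, the calculation gives a reaction energy that comes to -29.3 kcal/mol between the separate, relaxed molecules of the two sides, in electronic energy at B3LYP-D3(BJ)/def2-SVP in the gas phase.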